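In `CC[C-:6]([CH:9]=[CH2:4])[N+:2]#[C:3]C>>CC[C:6]1=[CH:9][CH2:4][C:3](C)=[N:2]1`, an ethyl group sits on C6, a methyl group sits on C3, and C6 also carries a vinyl group made up of C9 and C4. As drawn, from left to right, this step is a 1,5-electrocyclisation of a C-vinyl nitrile ylide.

The reactant is one open-chain molecule in which five atoms are linked in the sequence C4, C9, C6, N2, C3. C4 is the methylene end of the vinyl group and has two hydrogens, and C9, the vinyl carbon bonded to C6, has one hydrogen. C6 carries the formal negative charge and has three neighbours: C9, N2 and the methylene carbon of the ethyl group. N2 carries the formal positive charge and has two neighbours, C6 and C3. The carbon-nitrogen triple bond of the reactant lies at the far end of the sequence, and C3 has the carbon of its methyl group as its other neighbour. C4 and C3, the two terminal atoms of the sequence, share no bond in the reactant.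

The step joins these two atoms: C3-C4 forms. C9-C4 drops to a single bond, and C6-C9 rises to a double bond. C6-N2 is drawn as a single bond on both sides of the arrow. The carbon-nitrogen triple bond appears as a double bond in the product. No atom is lost or gained, and no hydrogen passes from one atom to another.

What is new in the product is a neutral five-membered ring containing one nitrogen: C3 bears its methyl group and a double bond to N2, and C6 bears its ethyl group and the ring's carbon-carbon double bond.

B3LYP-D3(BJ)/def2-SVP for energies, geometries and harmonic frequencies alike, an ideal gas at 298.15 K and 1 atm; in this class one molecule passes through the saddle point, and barriers count from the reactant at its lowest located minimum. Added here are the changes in zero-point energy and thermal enthalpy and the entropy term, which is minus the temperature times the change in entropy. A correction of +0.1 kcal/mol leads from 13.2 kcal/mol in electronic energy to 13.3 kcal/mol in free energy. One molecule keeps its translation and nearly all its rotation: the entropy term alone comes to +1.2 kcal/mol. 66 reactions of the class are counted: their median correction is +0.7 kcal/mol, and four of five run from -0.2 kcal/mol to +1.0 kcal/mol; here it lies inside that range. What to try on a further reaction of the class: add 0.7 kcal/mol, allow a margin of 0.9 kcal/mol; at least four cases in five stayed inside that. This reaction's own sum, 13.9 kcal/mol, misses the computed 13.3 kcal/mol by 0.6 kcal/mol: inside the margin.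

How often such an estimate holds was counted on some computed cases of the class; for further cases it may hold less often.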